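The carbonyl oxide `[O+:2]([O-:8])=[CH2:1]` has two hydrogens on C1 and a formal negative charge on its end oxygen O8. The ketone `COC[C:9](C)=[O:5]` carries a methyl group and a methoxymethyl group on its carbonyl carbon C9.

Which bonds must change? C1-O5 forms and O8-C9 forms, with the reacting atoms in a ring of five atoms at the saddle point. C1-O2 drops to a single bond, and O5-C9 drops to a single bond. The product is `COC[C@@:9]1(C)[O:8][O:2][CH2:1][O:5]1`.

How high should the climb be? The forecaster reasoned that carbonyl oxides are very reactive dipoles whose additions to carbonyl groups should cost little. It reasoned that a ketone with two carbon groups on its carbonyl carbon should accept the attacking oxygen less willingly than an aldehyde would. The forecaster thought that the methoxymethyl group would help only slightly. For the reaction energy, the forecaster expected a strong release from the trade of two pi bonds for two sigma bonds, which it expected the quaternary carbon to temper somewhat.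

For the energies that come now, the level is ωB97M-V/def2-TZVP//B3LYP-D3(BJ)/def2-SVP in the gas phase and the energies are given in electronic energy, unless something else is named; a barrier is counted from the separated molecules. The saddle point comes out with a -11.5 kcal/mol barrier in electronic energy above the separated molecules at ωB97M-V/def2-TZVP//B3LYP-D3(BJ)/def2-SVP in the gas phase. On the height of the climb, the blind forecast of 12.0 kcal/mol for the barrier in electronic energy above the separated molecules at ωB97M-V/def2-TZVP//B3LYP-D3(BJ)/def2-SVP in the gas phase lies 23.5 kcal/mol over the calculated value. The ring closure is computed with a reaction energy of -58.5 kcal/mol in electronic energy between the separate, relaxed molecules of the two sides at ωB97M-V/def2-TZVP//B3LYP-D3(BJ)/def2-SVP in the gas phase. The blind forecast of -45.0 kcal/mol for the reaction energy in electronic energy between the separate, relaxed molecules of the two sides at ωB97M-V/def2-TZVP//B3LYP-D3(BJ)/def2-SVP in the gas phase lies 13.5 kcal/mol over the calculated value.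

What does the kind of energy do to the same saddle point? With zero-point energy the calculation gives a -9.0 kcal/mol barrier in electronic energy with zero-point energy above the separated molecules at ωB97M-V/def2-TZVP//B3LYP-D3(BJ)/def2-SVP in the gas phase. The enthalpy brings a -10.1 kcal/mol barrier in enthalpy above the separated molecules at ωB97M-V/def2-TZVP//B3LYP-D3(BJ)/def2-SVP in the gas phase. In harmonic free energy one finds a 4.6 kcal/mol barrier in free energy (harmonic, 1 atm) above the separated molecules at ωB97M-V/def2-TZVP//B3LYP-D3(BJ)/def2-SVP in the gas phase.

What is the treatment of low modes after Grimme? Each vibration's entropy is placed between that of a harmonic oscillator and that of a free rotor, closer to the rotor the softer the vibration is, while zero-point energy and enthalpy stay harmonic. Treated this way, the step has a 4.1 kcal/mol barrier in free energy (low modes after Grimme, 1 atm) above the separated molecules at ωB97M-V/def2-TZVP//B3LYP-D3(BJ)/def2-SVP in the gas phase. The other standard state yields a 2.2 kcal/mol barrier in free energy (low modes after Grimme, 1 M) above the separated molecules at ωB97M-V/def2-TZVP//B3LYP-D3(BJ)/def2-SVP in the gas phase.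

From where else can the count start? The two partners form a complex, and from it the step has a 0.8 kcal/mol barrier in electronic energy above the complex of the two partners at ωB97M-V/def2-TZVP//B3LYP-D3(BJ)/def2-SVP in the gas phase.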